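`[H]/[N:6]=[N:4]\N/[C:8](C)=[N:9]/C`

Five atoms carry the whole change at the saddle point: the reacting atoms form a ring of five there, and N6, N4, C8 and N9 are among them. The starting material is the open chain `[H]/[N:6]=[N:4]\N/[C:8](C)=[N:9]/C`. At one end stands N6, which bears a hydrogen and is drawn with a double bond to N4. At the other end stands N9, which bears a methyl group and is drawn with a double bond to C8. An amine nitrogen with its own hydrogen links N4 to C8. The product is `C[N:9]1[NH:6][N:4]=[NH+][C-:8]1C`. The new bond is N9-N6, which forms and joins the two ends of the chain. In the drawn product C8-N9 drops to a single bond, and N4-N6 drops to a single bond as well, while the bond from N4 to the nitrogen that links it to C8 rises to a double bond. The drawing of the product also puts a negative formal charge on C8 and a positive one on the neighbouring ring nitrogen, where the open chain has no formal charges at all.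

How high is the climb to this saddle point, and where does the closed ring lie against the open chain? A convention comes before any number: energies are given in electronic energy at B3LYP-D3(BJ)/def2-SVP in the gas phase, unless something else is named, and a barrier is counted from the minimum at the reactant end of the path. For the closure itself the calculation gives a 53.3 kcal/mol barrier in electronic energy above the minimum at the reactant end of the path at B3LYP-D3(BJ)/def2-SVP in the gas phase. For the other end of the path it gives a reaction energy in electronic energy between the minima at the two ends of the path at B3LYP-D3(BJ)/def2-SVP in the gas phase that comes to 43.7 kcal/mol.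

How much do these numbers move when the same structures are taken to other levels? Going through the levels one by one, on the geometries optimised at B3LYP-D3(BJ)/def2-SVP, the saddle point's and those of the minima on both sides, the barrier in electronic energy above the minimum at the reactant end of the path in the gas phase comes to 53.3 kcal/mol at B3LYP-D3(BJ)/def2-SVP, 53.4 kcal/mol at B3LYP/def2-SVP, 54.0 kcal/mol at M06-2X/def2-TZVP and 53.2 kcal/mol at ωB97M-V/def2-TZVP. For the second of them, set against B3LYP-D3(BJ)/def2-SVP, B3LYP/def2-SVP//B3LYP-D3(BJ)/def2-SVP moves the barrier, counted from the minimum at the reactant end of the path, by 0.1 kcal/mol, which counts as about the same, both in electronic energy in the gas phase. For the third, set against B3LYP-D3(BJ)/def2-SVP, M06-2X/def2-TZVP//B3LYP-D3(BJ)/def2-SVP moves the barrier, counted from the minimum at the reactant end of the path, by 0.7 kcal/mol, which counts as about the same, both in electronic energy in the gas phase. There the calculation also gives a reaction energy in electronic energy between the minima at the two ends of the path at M06-2X/def2-TZVP//B3LYP-D3(BJ)/def2-SVP in the gas phase that comes to 42.8 kcal/mol. For the fourth level, set against B3LYP-D3(BJ)/def2-SVP, ωB97M-V/def2-TZVP//B3LYP-D3(BJ)/def2-SVP moves the barrier, counted from the minimum at the reactant end of the path, by 0.1 kcal/mol, which counts as about the same, both in electronic energy in the gas phase.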